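Student: What does this step do to its atoms, and how far does its barrier depend on the kind of calculation behind it?

Tutor: Begin with the drawing and the groups on and next to the reacting atoms: `CC(=O)[C:2]#[N+:5][O-:6].CC(C)(Br)[CH:8]=[O:4]>>CC(=O)[C:2]1=[N:5][O:6][C@H:8](C(C)(C)Br)[O:4]1`. The step drawn here, read from left to right, is a 1,3-dipolar cycloaddition of a nitrile oxide to a carbonyl group.

On the left stands the nitrile oxide, a chain of three atoms: C2, N5 and O6. C2 is joined to N5 by a triple bond, and its other neighbour is the carbonyl carbon of an acetyl group. That acetyl group takes no part in the bonds that change. N5 carries a formal positive charge, and O6, at the end of the chain, a formal negative charge.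

The second molecule is an aldehyde, and its reacting pair is the carbonyl group, with C8 double-bonded to O4. C8 bears one hydrogen and a carbon that carries a bromine atom and two methyl groups. This neighbouring carbon also stays outside the bonds that change.

The two ends of the chain each meet a different end of the carbonyl group. C2 takes O4, and the new bond C2-O4 forms. O6 takes C8, and the new bond O6-C8 forms. These two bonds close a ring of five atoms, in which C2, N5, O6, C8 and O4 stand in that order. C2-N5 drops to a double bond, and N5 and O6 carry no formal charge in the product. O4-C8 drops to a single bond, so C8 now bears two ring oxygens, its hydrogen and the bromine-bearing carbon, and it is drawn with a defined configuration. C2 keeps its acetyl group.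

Counted from the separated molecules: electronic energies, gas phase, geometries from B3LYP-D3(BJ)/def2-SVP throughout. Between B3LYP/def2-SVP and B3LYP-D3(BJ)/def2-SVP this step's barrier moves by -6.6 kcal/mol: from 13.7 kcal/mol to 7.1 kcal/mol. In its class, 42 steps computed alike, the same change comes to -5.4 kcal/mol in the median and to between -6.5 kcal/mol and -4.8 kcal/mol in eight of ten: this step lies under the lower end of that span. A next step of this class computed alike: its barrier at B3LYP/def2-SVP plus the class's median, give or take 1.1 kcal/mol, is what to expect at B3LYP-D3(BJ)/def2-SVP: it held in eight of ten or more of these steps. This step's own sum, 8.3 kcal/mol, misses its barrier at B3LYP-D3(BJ)/def2-SVP by 1.2 kcal/mol: more than the allowance; taken as it is, the barrier at B3LYP/def2-SVP misses that at B3LYP-D3(BJ)/def2-SVP by 6.6 kcal/mol; this step is itself among the 42 steps counted.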